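The bonds to be made and broken are read from the labels of `C[C@@H]1OC[C@H:8]([CH3:5])[O:1]1>>C[C@@H]1OC[C-:8]=[O+:1]1.[CH4:5]`. The class of this step gathers steps that start from one molecule, drawn from two public data sets and recomputed at one level, in each of which, as here, a carbon-hydrogen bond forms, a carbon-carbon bond breaks, a carbon-hydrogen bond breaks and a carbon-oxygen single bond becomes a double bond. The sorting looks at the changing bonds and at which of them share an atom, at nothing beyond in the molecule; the members hold up to 10 non-hydrogen atoms. The reactant is a saturated five-membered ring of three carbons and two oxygens, a dioxolane. One ring carbon stands between the two oxygens and bears a methyl group and a hydrogen. C8 is another ring carbon, bonded to O1 and to a ring methylene carbon; it bears H8 and the methyl carbon C5. Both substituted ring carbons are drawn as stereocentres. C5 has three hydrogens of its own and C8 as its sole neighbour among the heavy atoms. H8 is the one hydrogen on C8. O1 is a ring oxygen, singly bonded to C8 and to the ring carbon between the two oxygens. C5-H8 forms, and this new bond completes methane, the second product. C8-H8 breaks and C5-C8 breaks in the same step, and C8-O1 rises to a double bond. In the cyclic product, C8 bears a formal negative charge and has O1 and the methylene carbon as its two neighbours, while O1 bears a formal positive charge. At the saddle point C5, H8 and C8 form a three-membered ring, and O1 lies outside it. In this class one molecule passes through the saddle point; its barriers here are measured from the minimum at the reactant end of the path, at B3LYP-D3(BJ)/def2-SVP, gas phase, on that level's own geometries and harmonic frequencies. To the electronic barrier is added the change in zero-point energy, the energy that a molecule's vibrations keep even at absolute zero. This step's barrier: 81.9 kcal/mol in electronic energy, 76.9 kcal/mol with zero-point energy; the correction is -5.0 kcal/mol. 199 steps counted for the class: a median correction of -4.3 kcal/mol, four in five between -5.3 kcal/mol and -3.2 kcal/mol; this step's correction lies inside that range. An estimate for a further step of the class: its electronic barrier with 4.3 kcal/mol taken off, give or take 1.1 kcal/mol; at least four counted steps in five bear that out. Here: 77.6 kcal/mol with the median correction, 76.9 kcal/mol by the calculation: 0.7 kcal/mol apart, inside the margin.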